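`[C@@H]1(CO)[C@@H]([C@H]([OH:6])[C@@H](CC(=O)O)[C@H](O1)Oc1ccccc1[N+](=O)[O-])O.[n+:2]1(ccc(N2CCCC2)cc1)[C:9](=O)C(C)C.C(C([O-:1])=O)(C)C`

The bonds at issue are O6-C9, H6-O1, C9-N2 and O6-H6, with their heavy atoms labelled in the reaction as drawn: `[C@@H]1(CO)[C@@H]([C@H]([OH:6])[C@@H](CC(=O)O)[C@H](O1)Oc1ccccc1[N+](=O)[O-])O.[n+:2]1(ccc(N2CCCC2)cc1)[C:9](=O)C(C)C.C(C([O-:1])=O)(C)C>>[O:6]([C:9](=O)C(C)C)[C@H]1[C@H]([C@@H](CO)O[C@@H]([C@@H]1CC(O)=O)Oc1ccccc1[N+]([O-])=O)O.C(C([OH:1])=O)(C)C.N1(c2cc[n:2]cc2)CCCC1`. O6-C9 and H6-O1 form; C9-N2 and O6-H6 break. In kind, the step is an acyl transfer from an acyl pyridinium ion to an alcohol, with a carboxylate taking the proton.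

Read off the structures, C9 is a carbonyl carbon that bears an isopropyl group and is bonded to N2, the ring nitrogen of the pyridinium, which carries the formal positive charge. Opposite N2 in that six-membered ring stands the nitrogen of a pyrrolidine ring. O6 belongs to a hydroxyl group on a six-membered ring that contains one oxygen atom. The carbon bearing O6 has two ring neighbours: a carbon with the carboxymethyl side chain and a carbon with a further hydroxyl group. O1 is an oxygen of the isobutyrate and carries the formal negative charge. H6 is bonded to O6 in the reactant and to O1 in the product. In the product as drawn, the isobutyryl group stands on O6 alone, and the substrate's two remaining hydroxyl groups and its carboxylic acid are unchanged.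

How far has C9 parted from N2 in the transition structure, how close has O6 come to C9, and where does H6 stand between O6 and O1? In the reactant the calculation places a C9-N2 distance of 1.46 Å at the path's start and an O6-H6 distance of 1.00 Å at the reactant end. And at the saddle point? The optimised structure shows lengths of 1.88 Å for O6-C9 and 1.14 Å for H6-O1 and 1.54 Å for C9-N2 and 1.27 Å for O6-H6 in the transition structure.

The bond orders are of Wiberg's kind, from GFN2-xTB. How far has each bond changed in that one structure? Around O6 the computed structure shows O6-C9 with a bond order of 0.38 at the saddle point and O6-H6 with a bond order of 0.31. H6 and N2 supply the other two values, H6-O1 with a bond order of 0.52 and C9-N2 with a bond order of 0.81. In the products, the new bonds stand at an O6-C9 distance of 1.36 Å at the path's product end and an H6-O1 distance of 0.98 Å at the product end of the path.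

How high is the barrier, and where do the products lie? Barriers count from the minimum on the reactant side, as gas-phase electronic energy; at the start of the path the molecules form a single complex. Both energies and geometries come from OrbMol v2 (a neural network potential). The potential approximates ωB97M-V with def2-TZVPD. A small network taught on like steps at the potential's target DFT level adjusted the electronic energies and left the geometries unchanged. This step has a barrier of 12.8 kcal/mol. For the products, the calculation shows an energy of reaction of -7.3 kcal/mol between the two end minima, where the products remain together as one complex. The barrier counts from one conformer and arrangement of the partners, and a lower one may exist. Zero-point energy is missing from the electronic energies, while a hydrogen moves in this step. The drawing leaves out a hydrogen bond from a hydroxyl hydrogen that stays on its atom to an oxygen (two bonds from O1), present at all three points. At the end of this path the pyridine has left the carbon; a shallow tetrahedral adduct on the way is not ruled out at the reference level.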